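Student: How much does the barrier of this step differ from one level of theory to the next?

Tutor: Let us begin with the drawing, `CC/[CH:1]=[CH:2]/[CH2:8][B:6](F)F>>CC[C@@H:1]([CH:2]=[CH2:8])[B:6](F)F`. On the left, B6 carries two fluorines and sits on the methylene end C8. C8 is joined to C2, and C2 is double-bonded to C1, which bears the ethyl group. On the right, B6 sits on C1, right beside that ethyl group, and C8 has become the end of a vinyl group. So the B6-C1 bond forms and the B6-C8 bond breaks, while C2-C1 drops to a single bond and C8-C2 rises to a double bond. As drawn, from left to right, this step is a 1,3-borotropic shift of an allylboron compound.

Now to your question. The saddle point and the minima on both sides were optimised at B3LYP-D3(BJ)/def2-SVP, and every other level is a single point on those same geometries. The setting, unless another is named: electronic energy, B3LYP-D3(BJ)/def2-SVP, the gas phase, with a barrier measured from the reactant at its lowest located minimum. Two things are open here. What does going from the geometry's own level to each of the others do to the barrier? And what is the barrier at each level?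

Take the shifts, one level after another. To begin, set against B3LYP-D3(BJ)/def2-SVP, B3LYP/6-31G(d)//B3LYP-D3(BJ)/def2-SVP raises the barrier, counted from the reactant at its lowest located minimum, by 2.2 kcal/mol; both barriers are in electronic energy in the gas phase. The next two levels share a functional and differ in basis set. For the one, set against B3LYP-D3(BJ)/def2-SVP, M06-2X/6-311+G(d,p)//B3LYP-D3(BJ)/def2-SVP lowers the barrier, counted from the reactant at its lowest located minimum, by 2.8 kcal/mol; both barriers are in electronic energy in the gas phase. For the other, set against B3LYP-D3(BJ)/def2-SVP, M06-2X/def2-TZVP//B3LYP-D3(BJ)/def2-SVP lowers the barrier, counted from the reactant at its lowest located minimum, by 1.7 kcal/mol; both barriers are in electronic energy in the gas phase. The remaining level has a functional of its own, and here set against B3LYP-D3(BJ)/def2-SVP, ωB97X-D/def2-SVP//B3LYP-D3(BJ)/def2-SVP lowers the barrier, counted from the reactant at its lowest located minimum, by 2.3 kcal/mol; both barriers are in electronic energy in the gas phase.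

Now the barriers themselves, in the same order of levels, with the geometry's own level at the head. With the saddle point and the minima on both sides kept as optimised at B3LYP-D3(BJ)/def2-SVP, the barrier in electronic energy above the reactant at its lowest located minimum in the gas phase comes to 31.9 kcal/mol at B3LYP-D3(BJ)/def2-SVP, 34.1 kcal/mol at B3LYP/6-31G(d), 29.1 kcal/mol at M06-2X/6-311+G(d,p), 30.2 kcal/mol at M06-2X/def2-TZVP and 29.6 kcal/mol at ωB97X-D/def2-SVP.

What do the two ends of the path give, level by level? The step has a reaction energy of 2.7 kcal/mol between the reactant and the product, each at its lowest located minimum, in electronic energy at B3LYP-D3(BJ)/def2-SVP in the gas phase. Next stands a reaction energy of 4.2 kcal/mol between the reactant and the product, each at its lowest located minimum, in electronic energy at B3LYP/6-31G(d)//B3LYP-D3(BJ)/def2-SVP in the gas phase. Then come a reaction energy of 2.6 kcal/mol between the reactant and the product, each at its lowest located minimum, in electronic energy at M06-2X/6-311+G(d,p)//B3LYP-D3(BJ)/def2-SVP in the gas phase and a reaction energy of 2.9 kcal/mol between the reactant and the product, each at its lowest located minimum, in electronic energy at M06-2X/def2-TZVP//B3LYP-D3(BJ)/def2-SVP in the gas phase. Finally there is a reaction energy of 2.8 kcal/mol between the reactant and the product, each at its lowest located minimum, in electronic energy at ωB97X-D/def2-SVP//B3LYP-D3(BJ)/def2-SVP in the gas phase.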